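`N#Cc1ccc[c:5]([N+:1]#[C-:2])c1`

Making C5-C2 and breaking C5-N1 in `N#Cc1ccc[c:5]([N+:1]#[C-:2])c1>>N#Cc1ccc[c:5]([C:2]#[N:1])c1`: how high is the barrier of this step, and what is to be allowed for on a next step of its class?

The step drawn here, read from left to right, is a rearrangement of an isocyanide to a nitrile.

Both bond changes meet at one ring carbon, C5. The reactant is a benzene ring of six carbon atoms with two substituents, and the other four ring carbons carry hydrogen. One substituent is a cyano group, joined to the ring through its carbon. The other is the isocyano group, joined to the ring through its nitrogen. C5 is the ring carbon that bears the isocyano group, and N1 is the atom bound to it. N1 is linked by a triple bond to the terminal atom C2. As drawn, N1 carries a formal positive charge and C2 a formal negative charge, and C2 bears no further substituent. One ring carbon with its hydrogen stands between C5 and the ring carbon of the cyano group, which places the two substituents meta to each other. That cyano group carries no label and stands unchanged on both sides of the arrow. The ring and its hydrogens also stay as drawn, and no atom enters or leaves. Two bonds change: C5-N1 breaks and C5-C2 forms. The triple bond between C2 and N1 is present on both sides of the arrow. In the product the new bond ties C2 to C5, C2 bears N1 as a terminal nitrogen, and the ring now bears two cyano groups meta to each other, with every atom formally neutral.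

The geometries come from B3LYP-D3(BJ)/def2-SVP; the barriers, electronic energies in the gas phase, count from the reactant at its lowest located minimum. At B3LYP/def2-SVP this step's barrier is 42.1 kcal/mol, at B3LYP-D3(BJ)/def2-SVP 42.4 kcal/mol: a move by +0.3 kcal/mol. Its class, 192 steps computed alike, has a median of +0.2 kcal/mol for that change, with eight of ten from -0.1 kcal/mol to +0.4 kcal/mol: this step lies inside that span. Between B3LYP/def2-SVP and B3LYP-D3(BJ)/def2-SVP the class's median move is small, +0.2 kcal/mol: on a next step of this class computed alike it is the allowance that counts: 0.3 kcal/mol around the barrier at B3LYP/def2-SVP with the median added, as in eight of ten or more of these steps. On this step itself 42.1 kcal/mol with the median added gives 42.3 kcal/mol, 0.1 kcal/mol from the 42.4 kcal/mol at B3LYP-D3(BJ)/def2-SVP: within that allowance.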